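`N#C[c:8]1[cH:1][cH:3]o[cH:6]1.CO/[CH:2]=[CH:4]/C#N`

Two bonds have to be made: C3-C2 forms and C6-C4 forms, and no bond is broken outright. The atoms C3 and C6 are the two ring carbons next to the oxygen of the furan `N#C[c:8]1[cH:1][cH:3]o[cH:6]1`, whose cyano group stands on C8. The atoms C2 and C4 are the two ends of the double bond of the alkene `CO/[CH:2]=[CH:4]/C#N`; C2 bears the methoxy group and C4 a cyano group. Within the furan, C3-C1 drops to a single bond and C8-C6 drops to a single bond, while C1-C8 rises to a double bond. In the alkene, C2-C4 drops to a single bond. The result is the oxygen-bridged bicycle `CO[C@@H:2]1[C@@H:3]2O[C@@H:6]([C:8](C#N)=[CH:1]2)[C@H:4]1C#N`, in which the ring oxygen spans C3 and C6. At the saddle point the reacting atoms form a ring of six atoms, and the approach is endo. The saddle point and the minima on both sides were optimised at B3LYP-D3(BJ)/def2-SVP in the gas phase; every other level enters as a single point on those structures. How high is the barrier at the geometry's own level, and what does each of the other levels make of it? A convention comes before any energy: unless something else is named, an energy here is an electronic energy at B3LYP-D3(BJ)/def2-SVP in the gas phase, and a barrier is counted from the separated molecules. For the optimised structures themselves the result is a 26.9 kcal/mol barrier in electronic energy above the separated molecules at B3LYP-D3(BJ)/def2-SVP in the gas phase. The calculation gives a 26.8 kcal/mol barrier in electronic energy above the separated molecules at M06-2X/6-31G(d)//B3LYP-D3(BJ)/def2-SVP in the gas phase. Next stands a 28.4 kcal/mol barrier in electronic energy above the separated molecules at M06-2X/6-311+G(d,p)//B3LYP-D3(BJ)/def2-SVP in the gas phase. After that comes a 30.6 kcal/mol barrier in electronic energy above the separated molecules at ωB97X-D/6-311+G(d,p)//B3LYP-D3(BJ)/def2-SVP in the gas phase.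

What is the energy of the bicycle relative to the two starting molecules? The optimisation itself leads to a -0.3 kcal/mol reaction energy in electronic energy between the separate, relaxed molecules of the two sides at B3LYP-D3(BJ)/def2-SVP in the gas phase. Beside it stands a -6.8 kcal/mol reaction energy in electronic energy between the separate, relaxed molecules of the two sides at M06-2X/6-31G(d)//B3LYP-D3(BJ)/def2-SVP in the gas phase, then a -5.0 kcal/mol reaction energy in electronic energy between the separate, relaxed molecules of the two sides at M06-2X/6-311+G(d,p)//B3LYP-D3(BJ)/def2-SVP in the gas phase. The remaining value is a -5.3 kcal/mol reaction energy in electronic energy between the separate, relaxed molecules of the two sides at ωB97X-D/6-311+G(d,p)//B3LYP-D3(BJ)/def2-SVP in the gas phase.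

How far does each barrier stand from that of the geometry's own level? In electronic energy in the gas phase, the change from B3LYP-D3(BJ)/def2-SVP to M06-2X/6-31G(d)//B3LYP-D3(BJ)/def2-SVP moves the barrier, counted from the separated molecules, by 0.1 kcal/mol, which counts as about the same. In electronic energy in the gas phase, the change from B3LYP-D3(BJ)/def2-SVP to M06-2X/6-311+G(d,p)//B3LYP-D3(BJ)/def2-SVP raises the barrier, counted from the separated molecules, by 1.4 kcal/mol. In electronic energy in the gas phase, the change from B3LYP-D3(BJ)/def2-SVP to ωB97X-D/6-311+G(d,p)//B3LYP-D3(BJ)/def2-SVP raises the barrier, counted from the separated molecules, by 3.6 kcal/mol.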